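Look at the five-membered ring of `F[C:7]1=[C:6](c2ccncc2)[O:5][C:4](=[O:8])[C:1]1=[O:10]` and take its atoms in turn. C7 carries a fluorine atom, C6 beside it carries a pyridine ring, and O5 is the ring oxygen. C4 and C1 are neighbouring carbonyl carbons, with O8 on C4 and O10 on C1. So C4 is bonded to O5, to C1 and to O8. What happens if C4 leaves the ring? Here is the step as drawn: `F[C:7]1=[C:6](c2ccncc2)[O:5][C:4](=[O:8])[C:1]1=[O:10]>>[O+:8]#[C-:4].F[C:7]([C:6](c1ccncc1)=[O:5])=[C:1]=[O:10]`.

The step drawn here, read from left to right, is a loss of carbon monoxide from a furan-2,3-dione to an alpha-oxoketene.

Which bonds change, then? O5-C4 breaks and C4-C1 breaks in the same step, and C4 departs with O8 as carbon monoxide. In the open chain, O5-C6 rises to a double bond, C7-C6 drops to a single bond, and C1-C7 rises to a double bond; in the carbon monoxide, C4-O8 rises to a triple bond.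

Two questions are open now. How high is the saddle point of this step, and how far does that number differ from level to level? The saddle point and the minima on both sides were optimised at B3LYP-D3(BJ)/def2-SVP in the gas phase, and each other level here is a single point on those geometries.

Unless something else is named, an energy here is an electronic energy at B3LYP-D3(BJ)/def2-SVP in the gas phase and a barrier is counted from the reactant at its lowest located minimum. What does the geometry's own level give? The calculation arrives at a barrier of 35.1 kcal/mol at B3LYP-D3(BJ)/def2-SVP in the gas phase, in electronic energy, above the reactant at its lowest located minimum. Take the dispersion term away and you have a barrier of 35.4 kcal/mol at B3LYP/def2-SVP//B3LYP-D3(BJ)/def2-SVP in the gas phase, in electronic energy, above the reactant at its lowest located minimum. Put it back and change the basis set, and you find a barrier of 33.5 kcal/mol at B3LYP-D3(BJ)/6-31G(d)//B3LYP-D3(BJ)/def2-SVP in the gas phase, in electronic energy, above the reactant at its lowest located minimum. Now try another functional on another basis set: here stands a barrier of 34.4 kcal/mol at M06-2X/def2-TZVP//B3LYP-D3(BJ)/def2-SVP in the gas phase, in electronic energy, above the reactant at its lowest located minimum. The last name in the row brings a barrier of 35.7 kcal/mol at ωB97X-D/def2-TZVP//B3LYP-D3(BJ)/def2-SVP in the gas phase, in electronic energy, above the reactant at its lowest located minimum.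

What about the products, carbon monoxide and `O=C=C(F)C(=O)c1ccncc1`, taken apart from each other? Their energy against the reactant comes out, at the geometry's own level, as a 30.7 kcal/mol reaction energy at B3LYP-D3(BJ)/def2-SVP in the gas phase, in electronic energy, between the separate, relaxed molecules of the two sides. Take the dispersion term away and you have a 27.7 kcal/mol reaction energy at B3LYP/def2-SVP//B3LYP-D3(BJ)/def2-SVP in the gas phase, in electronic energy, between the separate, relaxed molecules of the two sides. The changed basis set brings a 30.3 kcal/mol reaction energy at B3LYP-D3(BJ)/6-31G(d)//B3LYP-D3(BJ)/def2-SVP in the gas phase, in electronic energy, between the separate, relaxed molecules of the two sides. The next name in the row has a 24.4 kcal/mol reaction energy at M06-2X/def2-TZVP//B3LYP-D3(BJ)/def2-SVP in the gas phase, in electronic energy, between the separate, relaxed molecules of the two sides, and the last has a 25.6 kcal/mol reaction energy at ωB97X-D/def2-TZVP//B3LYP-D3(BJ)/def2-SVP in the gas phase, in electronic energy, between the separate, relaxed molecules of the two sides.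

How large is each shift of the barrier against the geometry's own level? Take the names in the same order. At B3LYP-D3(BJ)/def2-SVP, in electronic energy, the D3(BJ) dispersion term moves the barrier, counted from the reactant at its lowest located minimum, by 0.3 kcal/mol: the two values count as about the same. Next, in electronic energy in the gas phase, the change from B3LYP-D3(BJ)/def2-SVP to B3LYP-D3(BJ)/6-31G(d)//B3LYP-D3(BJ)/def2-SVP lowers the barrier, counted from the reactant at its lowest located minimum, by 1.6 kcal/mol. Then, in electronic energy in the gas phase, the change from B3LYP-D3(BJ)/def2-SVP to M06-2X/def2-TZVP//B3LYP-D3(BJ)/def2-SVP moves the barrier, counted from the reactant at its lowest located minimum, by 0.7 kcal/mol: the two values count as about the same. Finally, in electronic energy in the gas phase, the change from B3LYP-D3(BJ)/def2-SVP to ωB97X-D/def2-TZVP//B3LYP-D3(BJ)/def2-SVP moves the barrier, counted from the reactant at its lowest located minimum, by 0.6 kcal/mol: the two values count as about the same.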